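How high is the barrier, and how long are the three forming and breaking bonds at the transition state, when the aminodiene gives up molecular hydrogen in `C=[CH:7]/[CH:1]=[CH:5]\[NH2:3]>>[H][H].[H]/[N:3]=[CH:5]/[CH:1]=[C:7]=C`? The answer is wanted in the following convention. The saddle point and the energies are the RGD1 data set's: electronic energies at B3LYP-D3/TZVP in the gas phase, each side as the set optimised it, each molecule on its own. The set assigned the saddle point to this reaction with a trained classifier and reports no path followed from it at a DFT level. Bond orders (Wiberg, IAO basis) and IAO charges are ours, at B3LYP-D3(BJ)/def2-SVP on the set's geometries.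

The reactant `C=[CH:7]/[CH:1]=[CH:5]\[NH2:3]` is a chain in which N3 is bonded to C5, C5 to C1 and C1 to C7. N3 carries H3 and C7 carries H7. The products are `[H][H]` and `[H]/[N:3]=[CH:5]/[CH:1]=[C:7]=C`. Reading the two sides against each other, N3-H3 breaks, C7-H7 breaks, and H3-H7 forms. In the carbon and nitrogen skeleton, N3-C5 rises to a double bond, C5-C1 drops to a single bond, and C1-C7 rises to a double bond, which leaves C7 as the central carbon of an allene unit. The reacting atoms H3, N3, C5, C1, C7 and H7 close a ring of six atoms at the transition state.

Three questions remain open. What separates the two hydrogen atoms from each other and from their parent atoms at the saddle point? The optimised structure has H3-H7 at 0.89 Å and C7-H7 at 1.68 Å and N3-H3 at 1.51 Å at the transition state. How much of the change in bonding is present there? In terms of bond orders, on average the three forming and breaking bonds stand at 64% of their change in bond order, and the saddle point is late. What does the elimination cost in energy? The calculation finds a barrier of 71.6 kcal/mol above the reactant. The two sides differ by a 45.1 kcal/mol reaction energy. The back reaction, addition of the hydrogen molecule to the allenyl imine, has a reverse barrier of 26.5 kcal/mol above the separate products.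

In short: a barrier of 71.6 kcal/mol above the reactant at B3LYP-D3/TZVP; H3-H7 at 0.89 Å and C7-H7 at 1.68 Å and N3-H3 at 1.51 Å at the transition state.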